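Which bonds have to be made and broken in `C[C:9](=[S:4])[O:5][c:6]1cccc(-c2ccccc2)c1>>C[C:9]([S:4][c:6]1cccc(-c2ccccc2)c1)=[O:5]`, what sits at the reacting atoms, and how high is the barrier of the step? The bond C6-S4 has to be made and the bond C6-O5 has to be broken. As drawn, from left to right, this step is a 1,3 shift of an aryl group from oxygen to sulfur in O-aryl thiono compounds. The reactant `C[C:9](=[S:4])[O:5][c:6]1cccc(-c2ccccc2)c1` holds the four reacting atoms as an open chain, S4, C9, O5 and C6, with sulfur at one end and a ring carbon at the other. C9 is the centre of the thiono group: it bears a methyl group, a double bond to S4 and a single bond to O5. O5 is the bridge between C9 and the ring, and S4 is bonded to C9 alone. C6 is a carbon of a benzene ring, both of its ring neighbours carry hydrogen, and O5 is its one partner outside the ring. The ring that bears O5 carries a phenyl group meta to C6. The new link in the product `C[C:9](=[O:5])[S:4][c:6]1cccc(-c2ccccc2)c1` runs from C6 to S4: S4 now bridges C9 and the ring, and O5 is bonded to C9 alone. C9-S4 drops to a single bond, and O5-C9 rises to a double bond. Gas phase, electronic energies, barriers from the reactant at its lowest located minimum; the geometries come from B3LYP-D3(BJ)/def2-SVP. This step's barrier reads 42.4 kcal/mol at B3LYP/def2-SVP and 42.1 kcal/mol at B3LYP-D3(BJ)/def2-SVP, a move by -0.3 kcal/mol. In its class the 253 steps computed alike have a median move of -0.2 kcal/mol; eight of ten of those steps lie between -0.5 kcal/mol and +0.3 kcal/mol: this step lies inside that span. Little comes from the class's median move, -0.2 kcal/mol, so look to the allowance; what carries over to a next step computed alike is the barrier at B3LYP/def2-SVP plus the class's median, with an allowance of 0.5 kcal/mol, as an estimate of the barrier at B3LYP-D3(BJ)/def2-SVP: in the class itself that held for eight of ten or more of the steps. With no median added, this step's two barriers, 42.4 kcal/mol and 42.1 kcal/mol, are 0.3 kcal/mol apart; the sum comes to 42.2 kcal/mol with the median, 0.1 kcal/mol away: within the allowance. The 253 steps counted include this step.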